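`[CH:5]#[N+:9][O-:7].N#CC[N:3]=[CH2:2]>>N#CC[N:3]1[CH:5]=[N:9][O:7][CH2:2]1`

`Br[C:5]#[N+:9][O-:7].N#CC[N:3]=[CH2:2]>>N#CC[N:3]1[C:5](Br)=[N:9][O:7][CH2:2]1`

Each of the two reactions drawn here, read from left to right, is a 1,3-dipolar cycloaddition of a nitrile oxide to an imine.

A single substituent separates the two reactions: C5 of the nitrile oxide bears a hydrogen atom in the hydrogen member and a bromine atom in the bromo member. The nitrile oxide is a chain of C5, N9 and O7, with a triple bond C5-N9, a formal positive charge on N9 and a formal negative charge on O7. The partner in both members is the same imine, with a double bond N3-C2, a methylene end at C2 and a cyanomethyl group on N3. In both members two bonds form, C5-N3 and O7-C2, and none breaks as drawn. C5-N9 is drawn double in the product, and N3-C2 drops to a single bond. The varied group sits directly on a reacting atom, C5, which gains the new bond to N3. Each product is a neutral five-membered ring of N3, C5, N9, O7 and C2, with the cyanomethyl group on N3 and the varied group on C5.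

The numbers compared are barriers at B3LYP-D3(BJ)/def2-SVP in the gas phase; gaps of 1.0 kcal/mol or less are left uncalled; a barrier means, for both members, the height above the separated molecules; both kinds of energy are asked on one set of geometries, optimised at B3LYP-D3(BJ)/def2-SVP, with the harmonic frequencies from there; 298.15 K and 1 atm, ideal gas, are the conditions of the free energies; at the saddle point the two molecules move as one: of two molecules' translation and rotation only one molecule's is left, and the free energy counts that loss where the electronic energy does not.

The barriers in electronic energy are 8.4 kcal/mol for the hydrogen member and 6.5 kcal/mol for the bromo member, a gap of 1.9 kcal/mol with the bromo member as the lower.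

In free energy one finds a barrier of 20.7 kcal/mol for the hydrogen member and of 18.8 kcal/mol for the bromo member: the two lie 1.9 kcal/mol apart, and the bromo member has the lower barrier.

The change from electronic energy to free energy moves the hydrogen member's barrier by +12.3 kcal/mol and the bromo member's by +12.3 kcal/mol; the gap, the bromo member's barrier less the hydrogen member's, stays at -1.9 kcal/mol: no move, to the tenth.

Taking the counted pairs of the class together, 70 pairs of 61 reactions, by size, the median move is 13.1 kcal/mol for a barrier and 0.8 kcal/mol for a gap, and eight gaps of ten move by 1.5 kcal/mol or less; among the 59 pairs with a called gap in electronic energy the order is the same in free energy for 46, the other way round for none and too close to call for 13; this pair is among those counted.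

As for a further pair of this class, the gap in electronic energy stands for the gap in free energy, give or take 1.5 kcal/mol in eight cases of ten; the barriers themselves move at least twice as far: 13.1 kcal/mol in the median against 0.8 kcal/mol; how true the harmonic treatment is lies outside these numbers.

With 0.0 kcal/mol, the move of this pair's gap lies within the 1.5 kcal/mol that eight of ten keep; the order of the two holds, with the bromo member the lower in electronic energy as in free energy.

How often such an estimate holds was counted on some computed cases of the class; for further cases it may hold less often.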